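`OC[CH:9]=[O:6].O=[NH:5]`

Four atoms make the ring at the saddle point: H5, N5, O6 and C9. That ring is where every bond of this step changes, so I start from it.

The two reactants are `O=CCO` and `N=O`, with labels `OC[CH:9]=[O:6]` and `O=[NH:5]`. In the aldehyde, C9 is the carbonyl carbon and O6 the carbonyl oxygen; C9 also carries the hydroxymethyl group, which takes no part. In the other molecule, N5 holds H5 and is double-bonded to its own oxygen. The product is `O=[N:5][O:6][CH2:9]CO`. Reading the drawings against each other: N5-H5 breaks, C9-H5 forms, O6-N5 forms, and C9-O6 drops to a single bond. The hydrogen ends up on carbon and the nitrogen on the carbonyl oxygen, giving a nitrite ester of the diol.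

All structures, meaning the saddle point and the minima on both sides of it, were optimised at B3LYP-D3(BJ)/def2-SVP in the gas phase. Every other level here is a single point on those same structures.

Questions to keep open while reading on. How high is the barrier for this four-atom ring? What does leaving out the dispersion term do to it? What does each of the two other levels do to it?

Convention for my own later reading: unless something else is named, an energy here is an electronic energy at B3LYP-D3(BJ)/def2-SVP in the gas phase, and a barrier is counted from the separated molecules.

Shifts before absolute values, taking the levels by name. Starting with the closest relative of the geometry's own level, set against B3LYP-D3(BJ)/def2-SVP, B3LYP/def2-SVP//B3LYP-D3(BJ)/def2-SVP raises the barrier, counted from the separated molecules, by 2.9 kcal/mol, both in electronic energy in the gas phase. Next level: set against B3LYP-D3(BJ)/def2-SVP, M06-2X/def2-TZVP//B3LYP-D3(BJ)/def2-SVP raises the barrier, counted from the separated molecules, by 10.7 kcal/mol, both in electronic energy in the gas phase. And the remaining one: set against B3LYP-D3(BJ)/def2-SVP, ωB97M-V/def2-TZVP//B3LYP-D3(BJ)/def2-SVP raises the barrier, counted from the separated molecules, by 9.4 kcal/mol, both in electronic energy in the gas phase.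

Now the barriers themselves, same order of levels. At the geometry's own level the calculation finds a 22.7 kcal/mol barrier in electronic energy above the separated molecules at B3LYP-D3(BJ)/def2-SVP in the gas phase. The single point that comes next has a 25.6 kcal/mol barrier in electronic energy above the separated molecules at B3LYP/def2-SVP//B3LYP-D3(BJ)/def2-SVP in the gas phase. Then comes a 33.4 kcal/mol barrier in electronic energy above the separated molecules at M06-2X/def2-TZVP//B3LYP-D3(BJ)/def2-SVP in the gas phase. The list closes with a 32.1 kcal/mol barrier in electronic energy above the separated molecules at ωB97M-V/def2-TZVP//B3LYP-D3(BJ)/def2-SVP in the gas phase.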